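Start with what is drawn and take nothing else on trust. The reactant `C[C:9]1=[CH:7][C:5]2(C(N)=O)[NH:4][N:3]12` holds two fused rings: a three-membered ring of C5, N4 and N3, and a four-membered ring of N3, C9, C7 and C5. The two rings share one edge, the bond C5-N3. C5 carries the carboxamide group, C9 carries a methyl group, C7 has one hydrogen, and N4 has one hydrogen as well. N3 is bonded to C5, N4 and C9 and has no hydrogen.

The product `C[c:9]1[cH:7][c:5](C(N)=O)[nH:4][n:3]1` is a single five-membered ring in which C5, C7, C9, N3 and N4 follow one another. The methyl group still stands on C9, the carboxamide group on C5, the hydrogen on N4. Set side by side, the two drawings differ in one connection: C5-N3 breaks. With the shared edge gone, the two small rings become one. The whole step is `C[C:9]1=[CH:7][C:5]2(C(N)=O)[NH:4][N:3]12>>C[c:9]1[cH:7][c:5](C(N)=O)[nH:4][n:3]1`.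

That leaves things which no drawing tells. How long is C5-N3 at a given place on the way, and what bond order does it have there? What does the molecule's energy stand at in the same place? Where on the way does the transition state lie? How high is the barrier?

Two conventions have to be fixed, or the numbers mean nothing. For the bonds, charges are IAO charges and bond orders are Wiberg bond orders in the IAO basis. For the energies, unless something else is named, an energy here is an electronic energy at B3LYP-D3(BJ)/def2-SVP in the gas phase, and a barrier is counted from the minimum at the reactant end of the path.

Now the path, taken from the reactant end. The thing to look at is the edge shared by the two rings. In the calculation, 1% into the stretch of the path in which the bonds change, the electronic energy at B3LYP-D3(BJ)/def2-SVP in the gas phase stands at 5.7 kcal/mol above the minimum at the reactant end of the path; C5-N3 is 1.55 Å long (bond order 0.88).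

The next place to look is the middle of the stretch, again at the distance between the carbon with the carboxamide group and the nitrogen without hydrogen. There, 46% into that stretch the energy stands at 18.3 kcal/mol; C5-N3 is 1.77 Å long (bond order 0.72).

How far along must one go until this bond has made the midpoint of its change? By the computed bond orders, C5-N3 is half changed at 71% of the stretch of the path in which the bonds change.

Where, then, is the top? On this path the transition state lies at 78% of that stretch. What do length, bond order and energy look like at that very place? The optimised saddle point answers: 78% into the stretch of the path in which the bonds change, the electronic energy at B3LYP-D3(BJ)/def2-SVP in the gas phase stands at 23.8 kcal/mol above the minimum at the reactant end of the path; C5-N3 is 1.91 Å long (bond order 0.46).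

Does the path pause anywhere on the way, or pass through a second hump? According to the computed profile, the path runs in one stage.

Last, the height itself. The path's own level yields a barrier in electronic energy above the minimum at the reactant end of the path at B3LYP-D3(BJ)/def2-SVP in the gas phase that comes to 23.8 kcal/mol. A sceptic asks for a second opinion on the same geometries, and that second opinion is a barrier in electronic energy above the minimum at the reactant end of the path at ωB97M-V/def2-TZVP//B3LYP-D3(BJ)/def2-SVP in the gas phase that comes to 26.9 kcal/mol.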